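`C[C:8](C)=[N+:1](c1ccccc1F)[BH3-:6]>>C[CH:8](C)[N:1](c1ccccc1F)[BH2:6]`

`C[C:8](C)=[N+:1](C1CC1)[BH3-:6]>>C[CH:8](C)[N:1](C1CC1)[BH2:6]`

The two reactions drawn here belong to one class: read from left to right, each is a hydride shift from boron to carbon in the Lewis adduct of a borane and an imine.

One group differs between the two structures, the substituent on N1: a 2-fluorophenyl ring in the 2-fluorophenyl member, a cyclopropyl ring in the cyclopropyl member. Everything else is shared. Each reactant has a boron, B6, carrying three hydrogens, H6 among them, and bonded to N1. N1 is double-bonded to C8, which carries two methyl groups. Formal charges as drawn: plus on N1, minus on B6.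

In both members the H6-C8 bond forms and the B6-H6 bond breaks, and C8-N1 drops to a single bond.

The ring of the 2-fluorophenyl member has six carbons, with the fluorine on the ring carbon next to the one bonded to N1. The ring of the cyclopropyl member has three carbons, and one of them is bonded to N1. Either way the changed group sits directly on N1, the atom between C8 and B6, and neither of those two atoms carries it.

The products are neutral as drawn: C8 is now the central carbon of an isopropyl group on N1, B6 keeps two hydrogens, and N1 still bears its ring group.

The two barriers have the same kind of zero: the reactant at its lowest located minimum; the energies at both levels rest on the geometries optimised at B3LYP-D3(BJ)/def2-SVP; the numbers compared are electronic energies in the gas phase; gaps of 1.0 kcal/mol or less are left uncalled.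

The 2-fluorophenyl member's barrier stands at 24.3 kcal/mol and the cyclopropyl member's at 25.4 kcal/mol at B3LYP-D3(BJ)/def2-SVP, a gap of 1.1 kcal/mol with the 2-fluorophenyl member as the lower.

The barriers at B3LYP-D3(BJ)/def2-TZVP are 24.6 kcal/mol for the 2-fluorophenyl member and 25.3 kcal/mol for the cyclopropyl member; with 0.7 kcal/mol between the two, the barriers are too close to call.

With the change of level the 2-fluorophenyl member's barrier moves by +0.3 kcal/mol and the cyclopropyl member's by -0.1 kcal/mol; the cyclopropyl member's barrier less the 2-fluorophenyl member's makes a gap of +1.1 kcal/mol before the change and of +0.7 kcal/mol after, a move of 0.4 kcal/mol.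

Taking the counted pairs of the class together, 115 pairs of 80 reactions, the median size of a barrier's move is 0.3 kcal/mol, that of a gap's move 0.3 kcal/mol; 0.6 kcal/mol or less is the move of eight gaps in ten; where the gap is called at B3LYP-D3(BJ)/def2-SVP, in 75 pairs, the order holds at B3LYP-D3(BJ)/def2-TZVP in 72, turns in none and is too close to call in 3; this pair is among those counted.

Should a further pair of this class come up, carry the gap over from B3LYP-D3(BJ)/def2-SVP to B3LYP-D3(BJ)/def2-TZVP unchanged and allow 0.6 kcal/mol, which covers eight cases of ten; a barrier's own median move, 0.3 kcal/mol, does not exceed a gap's 0.3 kcal/mol; these numbers leave aside how near either level comes to the truth.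

Worked on this pair: a move of 0.4 kcal/mol, within the allowance of 0.6 kcal/mol; the order of the two is called at B3LYP-D3(BJ)/def2-SVP and too close to call at B3LYP-D3(BJ)/def2-TZVP.

How often such an estimate holds was counted on some computed cases of the class; for further cases it may hold less often.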